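`CC(C)(C)/[CH:5]=[N+:1](/C)[O-:6].O=C[CH:7]=[CH2:3]`

Find the ring of five atoms in which the bonds change at the saddle point: C5, N1, O6, C7 and C3. Write the reaction down: `CC(C)(C)/[CH:5]=[N+:1](/C)[O-:6].O=C[CH:7]=[CH2:3]>>CC(C)(C)[C@@H:5]1[N:1](C)[O:6][C@H:7](C=O)[CH2:3]1`. As drawn, from left to right, this step is a 1,3-dipolar cycloaddition of a nitrone to an alkene.

What can you read off the structures? C5 carries the tert-butyl group, and O6 is the negatively charged oxygen on N1. C3 is the methylene end of the alkene, and C7 bears the formyl group. Which bonds have to change? C5-C3 forms and O6-C7 forms. C5-N1 drops to a single bond, and C3-C7 drops to a single bond. The saddle point of this case is exo, with the formyl C=O s-cis to the reacting C3-C7 double bond. It and the minima on both sides were optimised at B3LYP-D3(BJ)/def2-SVP in the gas phase, and every other level in this case is a single point on those geometries.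

So what is open? How far does the barrier differ from level to level? How high is it at each level, and what reaction energy goes with each?

What follows is electronic energy at B3LYP-D3(BJ)/def2-SVP in the gas phase, with each barrier counted from the separated molecules, wherever nothing else is named. Start with the basis set changed alone: going from B3LYP-D3(BJ)/def2-SVP to B3LYP-D3(BJ)/6-31G(d)//B3LYP-D3(BJ)/def2-SVP, in electronic energy in the gas phase, moves the barrier, counted from the separated molecules, by 0.0 kcal/mol: the two values count as about the same. If you also leave out the dispersion term, going from B3LYP-D3(BJ)/def2-SVP to B3LYP/6-31G(d)//B3LYP-D3(BJ)/def2-SVP, in electronic energy in the gas phase, raises the barrier, counted from the separated molecules, by 9.4 kcal/mol. And what does the dispersion term do on its own? At B3LYP-D3(BJ)/def2-SVP, in electronic energy, the D3(BJ) dispersion term lowers the barrier, counted from the separated molecules, by 9.3 kcal/mol. Two other levels remain, each with a functional of its own. For the first of them, going from B3LYP-D3(BJ)/def2-SVP to M06-2X/6-31G(d)//B3LYP-D3(BJ)/def2-SVP, in electronic energy in the gas phase, raises the barrier, counted from the separated molecules, by 3.2 kcal/mol. For the other, going from B3LYP-D3(BJ)/def2-SVP to ωB97X-D/6-311+G(d,p)//B3LYP-D3(BJ)/def2-SVP, in electronic energy in the gas phase, raises the barrier, counted from the separated molecules, by 6.4 kcal/mol.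

Those were differences. How high is the barrier itself? The optimised saddle point carries a barrier of 7.0 kcal/mol above the separated molecules, in electronic energy at B3LYP-D3(BJ)/def2-SVP in the gas phase. With the basis set changed, you find a barrier of 7.0 kcal/mol above the separated molecules, in electronic energy at B3LYP-D3(BJ)/6-31G(d)//B3LYP-D3(BJ)/def2-SVP in the gas phase. Leaving out the dispersion term, the calculation has a barrier of 16.4 kcal/mol above the separated molecules, in electronic energy at B3LYP/6-31G(d)//B3LYP-D3(BJ)/def2-SVP in the gas phase. On the other basis set, you read a barrier of 16.3 kcal/mol above the separated molecules, in electronic energy at B3LYP/def2-SVP//B3LYP-D3(BJ)/def2-SVP in the gas phase. Then comes a barrier of 10.2 kcal/mol above the separated molecules, in electronic energy at M06-2X/6-31G(d)//B3LYP-D3(BJ)/def2-SVP in the gas phase. The remaining level assigns the step a barrier of 13.4 kcal/mol above the separated molecules, in electronic energy at ωB97X-D/6-311+G(d,p)//B3LYP-D3(BJ)/def2-SVP in the gas phase.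

Now the two ends of the step, taken in the same order of levels. The opening pair of levels gives a -26.6 kcal/mol reaction energy between the separate, relaxed molecules of the two sides, in electronic energy at B3LYP-D3(BJ)/def2-SVP in the gas phase and a -27.7 kcal/mol reaction energy between the separate, relaxed molecules of the two sides, in electronic energy at B3LYP-D3(BJ)/6-31G(d)//B3LYP-D3(BJ)/def2-SVP in the gas phase. The next pair brings a -19.1 kcal/mol reaction energy between the separate, relaxed molecules of the two sides, in electronic energy at B3LYP/6-31G(d)//B3LYP-D3(BJ)/def2-SVP in the gas phase and a -18.0 kcal/mol reaction energy between the separate, relaxed molecules of the two sides, in electronic energy at B3LYP/def2-SVP//B3LYP-D3(BJ)/def2-SVP in the gas phase. The closing pair brings a -37.2 kcal/mol reaction energy between the separate, relaxed molecules of the two sides, in electronic energy at M06-2X/6-31G(d)//B3LYP-D3(BJ)/def2-SVP in the gas phase and a -29.0 kcal/mol reaction energy between the separate, relaxed molecules of the two sides, in electronic energy at ωB97X-D/6-311+G(d,p)//B3LYP-D3(BJ)/def2-SVP in the gas phase.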